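`C=C[C:7]#[N+:5][O-:3].CC(C)(C)[C:9]#[CH:6]`

The ring of reacting atoms at the saddle point holds five atoms, C7, N5, O3, C9 and C6, in the step `C=C[C:7]#[N+:5][O-:3].CC(C)(C)[C:9]#[CH:6]>>C=C[c:7]1[n:5][o:3][c:9](C(C)(C)C)[cH:6]1`. The step drawn here, read from left to right, is a 1,3-dipolar cycloaddition of a nitrile oxide to an alkyne.

What do the drawn structures ask for? On the left, C7 carries the ethenyl group and is triple-bonded to N5, which bears the positive formal charge, while O3 bears the negative one. In the alkyne, C9 carries the tert-butyl group and C6 is the terminal carbon with its hydrogen. Two bonds form, C7-C6 and O3-C9. On the right, the ethenyl group stands on C7, the tert-butyl group stands on C9, and O3 is still bonded to N5.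

On which structures do the energies rest? The saddle point and the minima on both sides were optimised at B3LYP-D3(BJ)/def2-SVP, and every other level named here is a single point on those geometries.

How high is the saddle point above the two molecules? The setting, unless another is named: electronic energy, B3LYP-D3(BJ)/def2-SVP, the gas phase, with a barrier measured from the separated molecules. The calculation gives a 9.0 kcal/mol barrier in electronic energy above the separated molecules at B3LYP-D3(BJ)/def2-SVP in the gas phase.

What do the single points give for that same saddle point? The first yields a 7.4 kcal/mol barrier in electronic energy above the separated molecules at B3LYP-D3(BJ)/6-31G(d)//B3LYP-D3(BJ)/def2-SVP in the gas phase. The next comes to an 11.9 kcal/mol barrier in electronic energy above the separated molecules at B3LYP-D3(BJ)/def2-TZVP//B3LYP-D3(BJ)/def2-SVP in the gas phase. Another yields a 15.0 kcal/mol barrier in electronic energy above the separated molecules at M06-2X/6-311+G(d,p)//B3LYP-D3(BJ)/def2-SVP in the gas phase. A further one comes to a 16.6 kcal/mol barrier in electronic energy above the separated molecules at M06-2X/def2-TZVP//B3LYP-D3(BJ)/def2-SVP in the gas phase. The series closes with a 15.0 kcal/mol barrier in electronic energy above the separated molecules at ωB97X-D/6-311+G(d,p)//B3LYP-D3(BJ)/def2-SVP in the gas phase.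

And the energy of the whole step, from the two molecules on the left to the one on the right? The optimised structures have a reaction energy of -82.8 kcal/mol in electronic energy between the separate, relaxed molecules of the two sides at B3LYP-D3(BJ)/def2-SVP in the gas phase. The first single point yields a reaction energy of -86.5 kcal/mol in electronic energy between the separate, relaxed molecules of the two sides at B3LYP-D3(BJ)/6-31G(d)//B3LYP-D3(BJ)/def2-SVP in the gas phase. The next comes to a reaction energy of -76.7 kcal/mol in electronic energy between the separate, relaxed molecules of the two sides at B3LYP-D3(BJ)/def2-TZVP//B3LYP-D3(BJ)/def2-SVP in the gas phase. Another yields a reaction energy of -83.1 kcal/mol in electronic energy between the separate, relaxed molecules of the two sides at M06-2X/6-311+G(d,p)//B3LYP-D3(BJ)/def2-SVP in the gas phase. A further one comes to a reaction energy of -81.7 kcal/mol in electronic energy between the separate, relaxed molecules of the two sides at M06-2X/def2-TZVP//B3LYP-D3(BJ)/def2-SVP in the gas phase. The series closes with a reaction energy of -83.7 kcal/mol in electronic energy between the separate, relaxed molecules of the two sides at ωB97X-D/6-311+G(d,p)//B3LYP-D3(BJ)/def2-SVP in the gas phase.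

How wide is each step away from the geometry's own level, for the barrier, taken in the same order? To begin, going from B3LYP-D3(BJ)/def2-SVP to B3LYP-D3(BJ)/6-31G(d)//B3LYP-D3(BJ)/def2-SVP, in electronic energy in the gas phase, lowers the barrier, counted from the separated molecules, by 1.6 kcal/mol. Next, going from B3LYP-D3(BJ)/def2-SVP to B3LYP-D3(BJ)/def2-TZVP//B3LYP-D3(BJ)/def2-SVP, in electronic energy in the gas phase, raises the barrier, counted from the separated molecules, by 2.9 kcal/mol. Then going from B3LYP-D3(BJ)/def2-SVP to M06-2X/6-311+G(d,p)//B3LYP-D3(BJ)/def2-SVP, in electronic energy in the gas phase, raises the barrier, counted from the separated molecules, by 6.0 kcal/mol. After that, going from B3LYP-D3(BJ)/def2-SVP to M06-2X/def2-TZVP//B3LYP-D3(BJ)/def2-SVP, in electronic energy in the gas phase, raises the barrier, counted from the separated molecules, by 7.6 kcal/mol. Finally, going from B3LYP-D3(BJ)/def2-SVP to ωB97X-D/6-311+G(d,p)//B3LYP-D3(BJ)/def2-SVP, in electronic energy in the gas phase, raises the barrier, counted from the separated molecules, by 6.0 kcal/mol.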